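`[Pd+:6](<-[P:5](c1ccccc1)(c1ccccc1)c1ccccc1)([c:1]1c(n(C)nc1C)N/C(=N/C#N)NC(C)(C)C)<-[OH:3][B-:4]1([c:2]2ccc(F)cc2)OCCO1`

Two aryl groups share this step: the pyrazole ring sits on palladium through C1, and the fluorophenyl ring sits on boron through C2. Here is the step as drawn: `[Pd+:6](<-[P:5](c1ccccc1)(c1ccccc1)c1ccccc1)([c:1]1c(n(C)nc1C)N/C(=N/C#N)NC(C)(C)C)<-[OH:3][B-:4]1([c:2]2ccc(F)cc2)OCCO1>>[Pd:6](<-[P:5](c1ccccc1)(c1ccccc1)c1ccccc1)([c:2]1ccc(F)cc1)(<-[OH:3][B:4]1OCCO1)[c:1]1c(N/C(=N/C#N)NC(C)(C)C)n(nc1C)C`

The drawing shows a transmetalation from boron to palladium. Pd6-C2 forms and C2-B4 breaks. At the start C2 is bound to B4 and already reaches the fourth site on Pd6. The hydroxyl oxygen O3 links Pd6 to B4, and B4 also sits in a ring with the two glycol oxygens. P5 belongs to triphenylphosphine. Both energies and geometries stem from OrbMol v2 (a neural network potential).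

The forecaster, shown only the drawing, read palladium as a cationic centre with the boronate already held in place through O3 and the ipso carbon C2, a tight ring of palladium, O3, B4 and C2 that needed little reorganisation. It took the strained, electron-rich C2-B4 bond as the best donor available for the vacant site opposite the phosphine. It pictured C2 sliding from a loose contact into a true sigma bond while B4 flattened towards trigonal geometry, supported by the glycol oxygens. The fluorine on the aryl ring and the bulk of the phosphine and pyrazole looked set to add a little cost, and it called the barrier modest but not negligible. It judged the step clearly downhill, as the opposite charges on palladium and boron collapsed, a strong bond between metal and aryl formed and boron regained back-donation from oxygen, with part of that gain lost to a weaker, neutral O3 and to the two aryl groups crowding each other. It placed the saddle point early to central, with Pd6-C2 only a little beyond a finished bond and C2-B4 stretched well past its normal length, the ipso carbon bridging the two atoms.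

Only this step of the coupling was computed, starting from the bound boronate. Hold the forecast beside each figure below, starting with the carbon that moves. Pd6-C2 passes from 2.36 Å in the first minimum to 2.14 Å at the saddle point and to 2.04 Å in the second minimum. On the forming bond at the saddle point the forecaster gave 2.22 Å, which is 0.08 Å too long. The boron side comes next. In the first minimum C2-B4 is 1.65 Å, at the transition state 2.04 Å. On the breaking bond at the transition state the forecaster said 1.90 Å, which is 0.14 Å too short. The total of the angles between the oxygens at B4 reads 343° at the transition state, against 326° in the first minimum and 360° in the second minimum. Around Pd6, C2 faces P5 and O3 faces C1 at the saddle point. Now turn to the other two groups on the metal. Pd6-C1 measures 1.97 Å in the transition state, against 1.96 Å in the first minimum and 1.97 Å in the second minimum. Pd6-P5 moves from 2.25 Å in the first minimum to 2.31 Å in the transition structure and to 2.38 Å in the second minimum. The angle C1-Pd6-C2 reads 91° at the transition state, against 98° in the first minimum and 86° in the second minimum. The potential was trained to match ωB97M-V/def2-TZVPD. Last come the energies, the figures a project team asks for first. The scale is gas-phase electronic energy, from the first minimum. The step takes a climb of 11.4 kcal/mol to the saddle point. The barrier comes from one starting conformer. Against that figure, on the barrier the forecaster gave 10.0 kcal/mol, which is 1.4 kcal/mol too low. The step ends 2.7 kcal/mol above its start, which leaves a barrier of 8.7 kcal/mol for the way back. The guess for end minus start, -17.0 kcal/mol, ended up 19.7 kcal/mol too low.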